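`FC(F)(F)[C:1]#[N+:8][S-:4].CC[C:2](C1CC1)=[O:9]`

Two bonds have to be made in this step, C1-C2 and S4-O9, and you can read both off the drawn reaction: `FC(F)(F)[C:1]#[N+:8][S-:4].CC[C:2](C1CC1)=[O:9]>>CC[C@@:2]1(C2CC2)[C:1](C(F)(F)F)=[N:8][S:4][O:9]1`. What has to give way? Nothing breaks outright: C2-O9 drops to a single bond, and C1-N8 goes from triple as drawn on the left to double as drawn on the right. As drawn, from left to right, this step is a 1,3-dipolar cycloaddition of a nitrile sulfide to a carbonyl group. This way round is computed here as a rival to the other one; whether partners of these two kinds take it in an experiment is not said here. Partner A is `FC(F)(F)[C:1]#[N+:8][S-:4]`, which bears C1, S4 and N8, and partner B is `CC[C:2](=[O:9])C1CC1`, which bears C2 and O9.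

Now look at what sits on the reacting atoms. C1 carries the trifluoromethyl group, and C2 carries an ethyl group and a cyclopropyl group. In partner A, N8 has a formal plus charge and S4 a formal minus charge. The product contains a five-membered ring.

You have some questions to put to this step. How long are the new bonds at the saddle point? Which partner hands over electrons? What does it cost to bend each partner into shape? How high is the climb, and where does it end?

Take the geometry. The optimised structure of the transition state has lengths of 2.00 Å for C1-C2 and 2.41 Å for S4-O9 at the transition state. For comparison, the path ends with C1-C2 at 1.54 Å at the product end of the path and S4-O9 at 1.71 Å.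

The bond orders are of Wiberg's kind, in the IAO basis and the charges are IAO charges, at B3LYP-D3(BJ)/def2-SVP. How far has each new bond come, then? C1-C2 has made 44% of its change in bond order at the transition state, and S4-O9 has made 33% of its change in bond order. The bond order of C1-C2 at the transition state, 0.42, is larger than that of S4-O9, 0.28. And the two multiple bonds of the reactants? You find C1-N8 with a bond order of 2.00 at the transition state and C2-O9 with a bond order of 1.47. Where does that place the saddle point on the path? On average the two forming bonds stand at 39% of their change in bond order, and the saddle point is early. The path has a single stage.

What moves at this point? The structure has a single imaginary frequency of 422i cm-1, and of the stretching of the two forming bonds in the imaginary mode, C1-C2 makes up 81%.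

Which way do the electrons go? Partner A has given up 0.16 e of charge at the transition state, and partner B has taken up 0.16 e of charge at the transition state.

Now for the energies. Barriers are counted from the separated molecules; unless something else is named they are given in free energy (harmonic, 1 M), in the gas phase, at ωB97M-V/def2-TZVP//B3LYP-D3(BJ)/def2-SVP. How high is the climb? The calculation gives a 29.8 kcal/mol barrier in free energy (harmonic, 1 M) above the separated molecules at ωB97M-V/def2-TZVP//B3LYP-D3(BJ)/def2-SVP in the gas phase.

And the price of bending the partners? The electronic distortion energy of partner B at B3LYP-D3(BJ)/def2-SVP in the gas phase, 14.2 kcal/mol, is smaller than that of partner A, 21.5 kcal/mol. Set against the attraction between them, the 21.5 kcal/mol of electronic energy to distort partner A, the 14.2 kcal/mol of electronic energy to distort partner B and the electronic interaction energy of -22.0 kcal/mol between them add up to the barrier of 13.7 kcal/mol in electronic energy above the separated molecules at B3LYP-D3(BJ)/def2-SVP in the gas phase.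

Where does the step end? It ends with a reaction energy of -14.5 kcal/mol in free energy (harmonic, 1 M) between the separate, relaxed molecules of the two sides at ωB97M-V/def2-TZVP//B3LYP-D3(BJ)/def2-SVP in the gas phase.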